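I start with what is drawn. Partner A is `[CH2:5]=[N+:4]([O-:8])CC`, which bears N4, C5 and O8, and partner B is `O=C1[CH:9]=[CH:3]CO1`, which bears C3 and C9. In `CC[N+:4](=[CH2:5])[O-:8]`, N4 bears an ethyl group, a formal positive charge and a double bond to the methylene carbon C5. O8 sits on N4 with a formal negative charge. In `O=C1OC[CH:3]=[CH:9]1`, C9 and C3 share the double bond of a five-membered lactone ring. C9 stands next to the carbonyl carbon. C3 stands next to the ring methylene group.

Now the bookkeeping. C5-C9 forms. O8-C3 forms. C5-N4 drops to a single bond, and C9-C3 drops to a single bond. The product `CC[N:4]1[CH2:5][C@@H:9]2C(=O)OC[C@@H:3]2[O:8]1` has a new five-membered ring fused to the lactone.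

What would one say without numbers? The forecaster mistook the carbon end of the dipole for the more nucleophilic one, which in a nitrone is the oxygen end. It reasoned that a carbon-carbon bond should be the stronger of the two new bonds, so that bond should be further along. The oxygen end was expected to trail, and the forecaster thought that the ring methylene group would get in the way of the oxygen. The forecaster argued that an unsubstituted dipole carbon and a conjugated double bond should keep the climb within easy reach.

I go to the saddle point. The reacting atoms form a ring of five atoms there, endo. The optimised structure has C5-C9 at 2.14 Å and O8-C3 at 1.99 Å at the transition state. On the carbon-carbon contact: the forecast of 2.20 Å for C5-C9 is 0.06 Å longer than the calculated value and counts as a hit. The forecast of 2.30 Å for O8-C3 is 0.31 Å longer than the calculated value.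

How far has each bond come? I need definitions here: charges are IAO charges and bond orders are Wiberg bond orders in the IAO basis, at B3LYP-D3(BJ)/def2-SVP. In the calculation, C5-C9 has covered 41% of the way to its product bond order at the transition state, and O8-C3 has covered 45% of the way to its product bond order. Along the path O8-C3 and C5-C9 change together. As for which of the two is further: the blind forecast that C5-C9 would be further along than O8-C3 at the transition state does not hold: at the transition state, O8-C3 and C5-C9 are about equally far along. I also note that the transition state is central.

Which partner gives electrons? The orbital energies speak to that: the gap from the HOMO of partner A to the LUMO of partner B at B3LYP-D3(BJ)/def2-SVP, 4.5 eV, is smaller than the gap from the HOMO of partner B to the LUMO of partner A at B3LYP-D3(BJ)/def2-SVP, 7.0 eV.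

Now the height. A convention comes with it: energies are given in electronic energy at ωB97M-V/def2-TZVP//B3LYP-D3(BJ)/def2-SVP in the gas phase, unless something else is named, and a barrier is counted from the separated molecules. The climb comes out as an 8.9 kcal/mol barrier in electronic energy above the separated molecules at ωB97M-V/def2-TZVP//B3LYP-D3(BJ)/def2-SVP in the gas phase. Where does the step end? It ends with a reaction energy of -34.7 kcal/mol in electronic energy between the separate, relaxed molecules of the two sides at ωB97M-V/def2-TZVP//B3LYP-D3(BJ)/def2-SVP in the gas phase. Back to the height one more time: the blind forecast of 14.0 kcal/mol for the barrier in electronic energy above the separated molecules at ωB97M-V/def2-TZVP//B3LYP-D3(BJ)/def2-SVP in the gas phase lies 5.1 kcal/mol over the calculated value.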